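Here is the step, and you start from its bonds: `CC(Cl)=[C:2]=[O:4].CO[C:5](C)=[C:7]=O>>CO[C@@:5]1(C)/[C:2](=C(/C)Cl)[O:4][C:7]1=O`. C5-C2 forms, and C7-O4 forms. C5-C7 drops to a single bond, and C2-O4 drops to a single bond. Now read the groups off the drawing. C5 carries the methoxy group and a methyl group, C2 keeps its double bond to the carbon that bears the chlorine and the other methyl group, and C7 keeps its own oxygen as a carbonyl group. The product carries a four-membered ring. The step drawn here, read from left to right, is a [2+2] cycloaddition of two ketenes to a 4-alkylidene beta-lactone (the diketene type).

So what are we asking today? How high is the barrier of this step? And which barrier do you mean, given that one saddle point can be quoted as several different numbers? Which kind of energy, and counted from where?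

Energies are given in electronic energy at ωB97M-V/def2-TZVP//B3LYP-D3(BJ)/def2-SVP in the gas phase, unless something else is named, and a barrier is counted from the separated molecules. On that footing, the calculation gives a barrier in electronic energy above the separated molecules at ωB97M-V/def2-TZVP//B3LYP-D3(BJ)/def2-SVP in the gas phase that comes to 11.1 kcal/mol.

What happens when the vibrations enter? With zero-point energy you have a barrier in electronic energy with zero-point energy above the separated molecules at ωB97M-V/def2-TZVP//B3LYP-D3(BJ)/def2-SVP in the gas phase that comes to 12.0 kcal/mol. Take enthalpy next, and you meet a barrier in enthalpy above the separated molecules at ωB97M-V/def2-TZVP//B3LYP-D3(BJ)/def2-SVP in the gas phase that comes to 11.4 kcal/mol. And free energy? The harmonic treatment gives a barrier in free energy (harmonic, 1 atm) above the separated molecules at ωB97M-V/def2-TZVP//B3LYP-D3(BJ)/def2-SVP in the gas phase that comes to 25.5 kcal/mol.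

The treatment of low modes after Grimme gives each vibration an entropy between that of a harmonic oscillator and that of a free rotor, the softer the vibration the closer to the rotor, while zero-point energy and enthalpy stay harmonic. That treatment brings you to a barrier in free energy (low modes after Grimme, 1 atm) above the separated molecules at ωB97M-V/def2-TZVP//B3LYP-D3(BJ)/def2-SVP in the gas phase that comes to 25.9 kcal/mol.

What about the standard state? Switching it, the harmonic treatment stands at a barrier in free energy (harmonic, 1 M) above the separated molecules at ωB97M-V/def2-TZVP//B3LYP-D3(BJ)/def2-SVP in the gas phase that comes to 23.6 kcal/mol. The treatment of low modes stands at a barrier in free energy (low modes after Grimme, 1 M) above the separated molecules at ωB97M-V/def2-TZVP//B3LYP-D3(BJ)/def2-SVP in the gas phase that comes to 24.1 kcal/mol.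

Every one of these counts from the separated molecules. Is there another place to start? Yes, because the two partners also form a complex. From that zero, the calculation has a barrier in electronic energy above the complex of the two partners at ωB97M-V/def2-TZVP//B3LYP-D3(BJ)/def2-SVP in the gas phase that comes to 15.6 kcal/mol. The same zero serves the other kinds of energy as well, among them a barrier in free energy (low modes after Grimme, 1 atm) above the complex of the two partners at ωB97M-V/def2-TZVP//B3LYP-D3(BJ)/def2-SVP in the gas phase that comes to 17.9 kcal/mol. Counted from the complex of the two partners the barrier in electronic energy at B3LYP-D3(BJ)/def2-SVP in the gas phase is 7.2 kcal/mol higher than counted from the separated molecules. One caution: in a basis of this size each partner borrows the other's basis functions once the two are close, which lowers the complex and the transition state by a few kcal/mol against the separated molecules (basis-set superposition).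

Where does the step lead? The path shows a reaction energy of -40.5 kcal/mol in electronic energy between the minima at the two ends of the path at B3LYP-D3(BJ)/def2-SVP in the gas phase. The step has a reaction energy of -44.5 kcal/mol in electronic energy between the minima at the two ends of the path at ωB97M-V/def2-TZVP//B3LYP-D3(BJ)/def2-SVP in the gas phase.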